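The groups on and next to the reacting atoms can be read from the drawn reaction, `[n:5]1c2[nH]c(c(CC3CC3)c2ncc1)-c1ccc(cc1)OC.C=C[CH2:9][Br:2]>>c1([nH]c2c(ncc[n+:5]2[CH2:9]C=C)c1CC1CC1)-c1ccc(OC)cc1.[Br-:2]`. The substrate is a fused ring system in which a six-membered ring with two nitrogens shares an edge with a five-membered ring that holds one nitrogen. N5 is a nitrogen of the six-membered ring and carries neither hydrogen nor substituent. Its two neighbours are a ring carbon bearing hydrogen and a fusion carbon that is also bonded to the nitrogen of the five-membered ring. The methoxyphenyl and cyclopropylmethyl groups stand on the two remaining carbons of the five-membered ring, and neither of these carbons is bonded to N5. C9 is a methylene carbon that carries Br2 and a vinyl group. Two bonds change: N5-C9 forms and C9-Br2 breaks. In the product N5 bears the allyl group and a formal positive charge, and Br2 is a bromide anion. The vinyl group keeps its double bond as drawn. What happens here is a displacement of halide from an alkyl halide by a pyridine-type ring nitrogen.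

How long are the two changing bonds at the transition state? The computation yields C9-Br2 of length 1.97 Å at the path's reactant end, and 1.95 Å for N5-C9 and 2.56 Å for C9-Br2 in the transition state. The new bond stands as N5-C9 at 1.49 Å at the path's end. How far has each bond changed at the transition state? The charges and the Wiberg bond orders were computed with GFN2-xTB. The computed values are a bond order of 0.35 for N5-C9 at the saddle and a bond order of 0.43 for C9-Br2. Which partner gives up electrons? In the calculation, the substrate has given up charge at the saddle point, and the allyl bromide has taken up charge at the saddle point.

What is the barrier? Energies and structures rest on OrbMol v2, which is a neural network potential. Values are gas-phase free energy (low modes after Grimme, 298 K, 1 atm), measured from the separate molecules, except where stated. The computed step has a barrier of 40.5 kcal/mol. The path started from one initial conformer. The potential was built to copy ωB97M-V in def2-TZVPD.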